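The forecaster saw the structures, the bonds that change, the level, the medium and the questions asked. No energy, length or charge from the calculation lay before it. The step as drawn is `COc1ccc([S@:3](=[O:1])[S:8][CH3:4])cc1>>COc1ccc([S:3][OH:1])cc1.[S:8]=[CH2:4]`. The step drawn here, read from left to right, is a syn elimination of a thiosulfinate over five centres, giving a thiocarbonyl compound and a sulfenic acid.

Reading the drawing, S3 carries the para-methoxyphenyl ring, the oxygen O1 and the second sulfur S8. S8 carries the methyl carbon C4, and H4 is one of the three hydrogens on that carbon. H4-C4 and S8-S3 break, H4-O1 forms, S3-O1 drops to a single bond, and C4-S8 rises to a double bond. The two fragments that leave the step are the sulfenic acid `COc1ccc(SO)cc1` and the thiocarbonyl compound `C=S`.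

The forecaster reasoned that the long, weak S8-S3 bond would cost less to stretch than a carbon-sulfur bond, and that this should lower the barrier. It thought that the methyl group offered no substituent to stabilize the incipient double bond to sulfur, and that this should push the barrier back up. The forecaster expected some further help from the para-methoxyphenyl group, which should stabilize the sulfenic acid sulfur as it gained a lone pair. The forecaster concluded with a single estimate of the barrier from these three effects.

For the geometry, the forecaster pictured H4 roughly midway in its transfer between C4 and O1. It reasoned that the soft S8-S3 bond should give way readily as electron density shifted. The forecaster concluded that the transition state should be central because the hydrogen transfer would be about midway and S8-S3 would be partly broken.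

What moves at the saddle point? The calculation locates it with a single imaginary frequency of 1128i cm-1. Of the stretching of the three forming and breaking bonds in the imaginary mode, H4-O1 makes up 47%, of the stretching of the three forming and breaking bonds in the imaginary mode, H4-C4 makes up 53%, and of the stretching of the three forming and breaking bonds in the imaginary mode, S8-S3 makes up 0%. The arrangement of the migrating hydrogen relative to the two sulfur atoms comes out as an angle H4-C4-S8-S3 of 4° at the transition state.

Next come the distances, bond by bond. On the carbon side the path starts from an H4-C4 distance of 1.10 Å at the reactant end of the path and reaches an H4-C4 distance of 1.43 Å at the transition state. The new bond to oxygen ends at an H4-O1 distance of 0.99 Å at the product end of the path and passes through an H4-O1 distance of 1.19 Å at the transition state. The forecast of 1.30 Å for H4-O1 was 0.11 Å too long. The link between the two sulfur atoms opens from an S8-S3 distance of 2.21 Å at the reactant end of the path to an S8-S3 distance of 2.60 Å at the transition state. The forecast of 2.55 Å for S8-S3 was 0.05 Å too short, which counts as a hit.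

How far has each bond come at the saddle point? By bond order is meant the Wiberg bond order in the IAO basis, by charge the IAO charge, at B3LYP-D3(BJ)/def2-SVP. The optimised structure has H4-O1 with a bond order of 0.49 at the transition state, H4-C4 with a bond order of 0.40 and S8-S3 with a bond order of 0.39. The bond order of H4-C4 at the transition state, 0.40, and that of S8-S3, 0.39, are about the same. For the link that stays between carbon and sulfur, the computed structure has C4-S8 with a bond order of 1.42 at the transition state. H4-O1 stands at 61% of its change in bond order, H4-C4 stands at 63% of its change in bond order, and S8-S3 stands at 59% of its change in bond order. The three forming and breaking bonds have made 61% of their change in bond order on average, with a synchronicity of 0.98 at the transition state. H4-O1, H4-C4 and S8-S3 are about equally far along at the transition state. The blind forecast that the transition state would be central does not hold: this is a late transition state. Along the path the bonds change in one stage, and along the path H4-C4 and H4-O1 change together.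

What do the atoms of the sulfinyl unit carry? On O1 the path starts from a charge of -0.81 e on O1 at the reactant end of the path and comes to a charge of -0.64 e on O1 at the transition state. On S3 it starts from a charge of 0.97 e on S3 at the reactant end of the path and comes to a charge of 0.70 e on S3 at the transition state. On the migrating atom it starts from a charge of 0.16 e on H4 at the reactant end of the path and comes to a charge of 0.25 e on H4 at the transition state.

The energies remain. For these, energies are given in electronic energy at ωB97M-V/def2-TZVP//B3LYP-D3(BJ)/def2-SVP in the gas phase, unless something else is named, and a barrier is counted from the reactant at its lowest located minimum. The overall step comes with a reaction energy in electronic energy between the separate, relaxed molecules of the two sides at ωB97M-V/def2-TZVP//B3LYP-D3(BJ)/def2-SVP in the gas phase that comes to 27.8 kcal/mol. Going from the gas phase to the SMD (solvation model based on density) continuum model of acetonitrile at B3LYP-D3(BJ)/def2-SVP, in electronic energy, moves the barrier, counted from the reactant at its lowest located minimum, by 0.4 kcal/mol, which counts as about the same. Going from the gas phase to the SMD (solvation model based on density) continuum model of toluene at B3LYP-D3(BJ)/def2-SVP, in electronic energy, moves the barrier, counted from the reactant at its lowest located minimum, by 0.1 kcal/mol, which counts as about the same. How high is the pass itself? In the calculation, the barrier in electronic energy above the reactant at its lowest located minimum in the gas phase, always with the saddle point and the minima on both sides as optimised at B3LYP-D3(BJ)/def2-SVP, comes to 18.6 kcal/mol at B3LYP-D3(BJ)/def2-SVP, 22.8 kcal/mol at M06-2X/6-311+G(d,p), 28.1 kcal/mol at M06-2X/def2-TZVP, 27.5 kcal/mol at PBE0-D3(BJ)/def2-TZVP and 30.4 kcal/mol at ωB97M-V/def2-TZVP. The blind forecast of 30.0 kcal/mol for the barrier in electronic energy above the reactant at its lowest located minimum at ωB97M-V/def2-TZVP//B3LYP-D3(BJ)/def2-SVP in the gas phase was 0.4 kcal/mol too low, which counts as a hit.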